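A forecaster shown the structures below would look first at the one-carbon carbonyl bridge. The step as drawn is `CO[C:8]1=[C:7](OC(F)(F)F)[C@H:5]2CC[C@@H:3]1[C:6]2=[O:9]>>CO[C:8]1=[CH:3]CC[CH:5]=[C:7]1OC(F)(F)F.[C-:6]#[O+:9]`. As drawn, from left to right, this step is a cheletropic loss of carbon monoxide from a cyclic ketone to a diene.

In the reactant `CO[C:8]1=[C:7](OC(F)(F)F)[C@H:5]2CC[C@@H:3]1[C:6]2=[O:9]`, the carbonyl carbon C6 bridges C3 and C5. A saturated two-carbon bridge joins C3 and C5 on one side, and the double bond between C7 and C8 joins them on the other. C8 carries the methoxy group and is bonded to C3, while C7 carries the trifluoromethoxy group and is bonded to C5. The bonds C5-C6 and C3-C6 break, and C6 leaves with O9 as carbon monoxide, `[C-]#[O+]`. C5-C7 and C8-C3 rise to double bonds, C6-O9 rises to a triple bond, and C7-C8 drops to a single bond. The remaining product, `COC1=CCCC=C1OC(F)(F)F`, is a six-membered ring with two conjugated double bonds.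

The forecaster reasoned that six electrons move in a cycle, and it expected a single concerted transition state. It expected large driving forces from the conjugated diene and from the release of a very stable small molecule, so the barrier should be moderate. The forecaster assumed a slight further lowering from the methoxy group. The forecaster judged the methoxy group a much stronger donor than the trifluoromethoxy group. It expected electron deficiency at a breaking bond to be relieved best beside the stronger donor, a premise that is probably mistaken here, since allylic resonance would let the methoxy group relieve a deficiency at C5 rather than at C3. From that premise, the forecaster concluded that C3-C6 should run ahead of C5-C6 and be the longer of the two at an asynchronous transition state. Both bonds were expected to be well stretched. The forecaster reasoned that the strong driving force should keep the transition state from being late. It also reasoned that breaking two bonds at once should keep it from being very early, and it concluded that the transition state should be central.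

The two breaking bonds enter the step with a C5-C6 distance of 1.54 Å at the reactant end of the path and a C3-C6 distance of 1.55 Å. Next comes a C5-C6 distance of 2.06 Å at the transition state; the forecast of 2.05 Å for C5-C6 was 0.01 Å too short, which counts as a hit. For the neighbouring bond, the optimised structure has a C3-C6 distance of 2.08 Å. The forecast of 2.20 Å for C3-C6 was 0.12 Å too long, which counts as a hit. C5-C6 at the transition state, 2.06 Å, and C3-C6, 2.08 Å, are about the same.

How far have the bonds come at this point? Bond orders are Wiberg bond orders in the IAO basis and charges are IAO charges, at B3LYP-D3(BJ)/def2-SVP. The bridge bonds carry C5-C6 with a bond order of 0.43 at the transition state and C3-C6 with a bond order of 0.42. The ring bonds answer with C5-C7 with a bond order of 1.34, C8-C3 with a bond order of 1.31 and C7-C8 with a bond order of 1.31. The departing carbonyl unit comes with C6-O9 with a bond order of 2.21. The two breaking bonds have made 54% of their change in bond order on average. The blind forecast that the transition state would be central holds: the saddle point is central. At the transition state, C3-C6 and C5-C6 are about equally far along.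

The course of the path can be stated next. The path runs in one stage, and along the path C3-C6 and C5-C6 change together. The motion across the saddle point appears in the calculation as a single imaginary frequency of 491i cm-1. C5-C6 makes up 54% of the stretching of the two breaking bonds in the imaginary mode, and C3-C6 makes up 46% of the stretching of the two breaking bonds in the imaginary mode.

Energy comes last. What follows is electronic energy at ωB97M-V/def2-TZVP on geometries from B3LYP-D3(BJ)/def2-SVP in the gas phase wherever nothing else is named, with each barrier counted from the reactant at its lowest located minimum. Between the two sides of the step, the calculation arrives at a reaction energy in electronic energy between the separate, relaxed molecules of the two sides at ωB97M-V/def2-TZVP//B3LYP-D3(BJ)/def2-SVP in the gas phase that comes to 5.5 kcal/mol. For the climb itself, the computed value is a barrier in electronic energy above the reactant at its lowest located minimum at ωB97M-V/def2-TZVP//B3LYP-D3(BJ)/def2-SVP in the gas phase that comes to 39.6 kcal/mol. The blind forecast of 27.0 kcal/mol for the barrier in electronic energy above the reactant at its lowest located minimum at ωB97M-V/def2-TZVP//B3LYP-D3(BJ)/def2-SVP in the gas phase was 12.6 kcal/mol too low.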